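A: Start with what has to change in `C[C:1]1(C)[CH:7]=[CH:8][C:2](c2cccc(F)c2)=[CH:6][S:3]1>>C[C:1](C)=[CH:7]/[CH:8]=[C:2](/c1cccc(F)c1)[CH:6]=[S:3]`. S3-C1 breaks, and the drawing shows no new link between atoms that were apart.

B: Then what happens to the other bonds in the ring?

A: The drawn ring has six members: S3, C6, C2, C8, C7 and C1. S3-C6 rises to a double bond. C1-C7 rises to a double bond, and so does C8-C2. C7-C8 drops to a single bond, and C2-C6 drops to a single bond.

B: And the substituents? Where do they end up?

A: C1 keeps its two methyl groups and C2 keeps the fluorinated phenyl ring. S3 ends up doubly bonded to C6, at the end of an open chain.

B: Give the step its name.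

A: The step drawn here, read from left to right, is a six-electron ring opening of a 2H-thiopyran, in which the bond from sulfur to the saturated ring carbon breaks, to an open-chain thiocarbonyl compound with a cis middle double bond.

B: Which structures do the energies rest on?

A: The saddle point and the minima on both sides were optimised at B3LYP-D3(BJ)/def2-SVP. Every other level is a single point on those structures.

B: Then two things are open. How high is the barrier for breaking S3-C1, and how far does that number differ from level to level?

A: For the energies, the setting, unless another is named: electronic energy, B3LYP-D3(BJ)/def2-SVP, the gas phase; a barrier is measured from the reactant at its lowest located minimum. Opening the ring takes a barrier of 23.8 kcal/mol at B3LYP-D3(BJ)/def2-SVP in the gas phase, in electronic energy, above the reactant at its lowest located minimum. The step as a whole comes with a reaction energy of 13.6 kcal/mol at B3LYP-D3(BJ)/def2-SVP in the gas phase, in electronic energy, between the reactant and the product, each at its lowest located minimum.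

B: Keep the functional and change the basis set. What comes out?

A: A single point on those structures gives a barrier of 24.1 kcal/mol at B3LYP-D3(BJ)/def2-TZVP//B3LYP-D3(BJ)/def2-SVP in the gas phase, in electronic energy, above the reactant at its lowest located minimum. For the whole step it gives a reaction energy of 13.0 kcal/mol at B3LYP-D3(BJ)/def2-TZVP//B3LYP-D3(BJ)/def2-SVP in the gas phase, in electronic energy, between the reactant and the product, each at its lowest located minimum. Set against B3LYP-D3(BJ)/def2-SVP, B3LYP-D3(BJ)/def2-TZVP//B3LYP-D3(BJ)/def2-SVP moves the barrier, counted from the reactant at its lowest located minimum, by 0.3 kcal/mol, which counts as about the same, both in electronic energy in the gas phase.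

B: Now go back to the original basis set and change the functional. What is the barrier then?

A: This single point gives a barrier of 27.9 kcal/mol at PBE0-D3(BJ)/def2-SVP//B3LYP-D3(BJ)/def2-SVP in the gas phase, in electronic energy, above the reactant at its lowest located minimum. The step as a whole comes with a reaction energy of 18.3 kcal/mol at PBE0-D3(BJ)/def2-SVP//B3LYP-D3(BJ)/def2-SVP in the gas phase, in electronic energy, between the reactant and the product, each at its lowest located minimum. Set against B3LYP-D3(BJ)/def2-SVP, PBE0-D3(BJ)/def2-SVP//B3LYP-D3(BJ)/def2-SVP raises the barrier, counted from the reactant at its lowest located minimum, by 4.1 kcal/mol, both in electronic energy in the gas phase.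

B: One level remains, with both the functional and the basis set changed. What does it give for the ring opening?

A: The saddle point stands at a barrier of 32.0 kcal/mol at ωB97M-V/def2-TZVP//B3LYP-D3(BJ)/def2-SVP in the gas phase, in electronic energy, above the reactant at its lowest located minimum. The open chain comes with a reaction energy of 19.8 kcal/mol at ωB97M-V/def2-TZVP//B3LYP-D3(BJ)/def2-SVP in the gas phase, in electronic energy, between the reactant and the product, each at its lowest located minimum. Set against B3LYP-D3(BJ)/def2-SVP, ωB97M-V/def2-TZVP//B3LYP-D3(BJ)/def2-SVP raises the barrier, counted from the reactant at its lowest located minimum, by 8.2 kcal/mol, both in electronic energy in the gas phase.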